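`FC(F)(F)[C:7]1=[C:4](c2ccccn2)[CH2:5][C:2](=[O:1])[CH2:6]1>>[O+:1]#[C-:2].FC(F)(F)[C:7]([C:4](c1ccccn1)=[CH2:5])=[CH2:6]`

`O=[N+]([O-])c1cccc([C:4]2=[C:7](C(F)(F)F)[CH2:6][C:2](=[O:1])[CH2:5]2)c1>>[O+:1]#[C-:2].O=[N+]([O-])c1cccc([C:4](=[CH2:5])[C:7](C(F)(F)F)=[CH2:6])c1`

The two reactions shown share their class: either one, taken from left to right as drawn, is a cheletropic loss of carbon monoxide from a cyclic ketone to a diene.

Both the 2-pyridyl member and the 3-nitrophenyl member start from a five-membered cyclic ketone with a carbon-carbon double bond in its ring. On each left-hand side the ring runs C2, C5, C4, C7, C6 and back to C2; O1 is the carbonyl oxygen on C2, C5 and C6 are methylene carbons, and C7 carries the trifluoromethyl group. Each right-hand side holds two molecules: carbon monoxide, made up of C2 and O1, and an open-chain diene with C5 and C6 as its methylene ends and C4 and C7 as its inner carbons. C5-C2 and C6-C2 break, and the ring is gone. C5-C4 and C7-C6 each rise to a double bond, and C4-C7 drops to a single bond. C2-O1 is double on the left-hand side and triple on the right-hand side.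

The one group that is changed stands on C4 on both sides. In the 2-pyridyl member it is a 2-pyridyl group, joined through the ring carbon next to the ring nitrogen; in the 3-nitrophenyl member it is a 3-nitrophenyl group, with the nitro group meta to the bond to C4. The group therefore sits on an atom whose bonds to C5 and C7 change, and next to C5, whose bond to C2 breaks. The nitro group stands further off, on the phenyl ring.

Lower means further towards the negative; at 1.0 kcal/mol or less apart, two reaction energies are too close to call; the reaction energies compared are electronic ones, from the single level B3LYP-D3(BJ)/def2-SVP; the four numbers rest on the structures optimised in the gas phase; right-hand side less left-hand side, taken between the separate, relaxed molecules of the two sides: that is either member's reaction energy.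

In the gas phase, 33.2 kcal/mol is computed as the reaction energy of the 2-pyridyl member, 32.1 kcal/mol as that of the 3-nitrophenyl member, so that the 3-nitrophenyl member lies 1.1 kcal/mol lower.

The 2-pyridyl member has a reaction energy of 35.3 kcal/mol in a conductor-like polarizable continuum model of acetonitrile, the 3-nitrophenyl member one of 34.9 kcal/mol: too close to call, the difference being 0.4 kcal/mol.

Subtracting the 2-pyridyl member's reaction energy from the 3-nitrophenyl member's gives the energy of a formal exchange: the 3-nitrophenyl member's reaction forwards, the 2-pyridyl member's backwards.

Between the gas phase and the conductor-like model of acetonitrile the shifts in reaction energy are +2.1 kcal/mol for the 2-pyridyl member, +2.8 kcal/mol for the 3-nitrophenyl member; the difference reads -1.1 kcal/mol in the gas phase and -0.4 kcal/mol in the conductor-like model of acetonitrile and so changes by 0.7 kcal/mol.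

In this class, where 320 pairs of 264 reactions are counted, one reaction energy shifts by 2.3 kcal/mol and a pair's difference by 0.4 kcal/mol (median sizes); in eight pairs out of ten the difference changes by 0.9 kcal/mol at most; for the 192 pairs that can be ranked in the gas phase, the ranking in the conductor-like model of acetonitrile is the same in 175, reversed in none and too close to call in 17; this pair was itself counted.

Given a further pair from this class, no correction is applied: the difference in the gas phase is taken over in the conductor-like model of acetonitrile, and eight times out of ten that misses by 0.9 kcal/mol or less; the lower member stays the lower in 175 of 192 pairs that can be ranked; single reaction energies are shifted at least twice as much, 2.3 kcal/mol against 0.4 kcal/mol in the median; the counts compare one setting with the other and give no verdict on the continuum model.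

The rule, applied to this pair, misses by 0.7 kcal/mol, within the 0.9 kcal/mol allowed; the 3-nitrophenyl member lies lower in the gas phase, while in the conductor-like model of acetonitrile no lower member can be named.

How often such an estimate holds was counted on some computed cases of the class; for further cases it may hold less often.

On the same geometries the more reliable ωB97M-V/def2-TZVP gives gas-phase reaction energies of +26.8 kcal/mol for the 2-pyridyl member and +25.6 kcal/mol for the 3-nitrophenyl member.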